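`O=[C:2]=[CH:4]F.C1C[CH:5]=[CH:8]O1>>O=[C:2]1[C@H:4](F)[C@H:5]2CCO[C@@H:8]12` Of the carbons in the ketene and in the ring double bond next to the ether oxygen, whose charge changes most on the way to the transition state?

The fluorine-bearing ketene `O=[C:2]=[CH:4]F` meets the five-membered cyclic enol ether `C1C[CH:5]=[CH:8]O1` and gives the bicyclic fluorinated cyclobutanone `O=[C:2]1[C@H:4](F)[C@H:5]2CCO[C@@H:8]12`. Two bonds form, C4-C5 and C2-C8, and a four-membered ring closes. In the calculation the reactant end of the path is one complex in which the two partners lie side by side.

The IAO charges on the labelled atoms, at B3LYP-D3(BJ)/def2-SVP, in e, each at the reactant end of the path, at the transition state and at the product end: C4 -0.07, 0.04, 0.12; C2 0.38, 0.28, 0.35; C8 0.05, 0.05, 0.02; C5 -0.22, -0.09, -0.15. C5 is the carbon of the ring double bond that is joined to a methylene group, one atom removed from the ether oxygen, and among the labelled atoms C5 has become more positive by 0.13 e on the way to the transition state, more than any other. Taken together, the labelled atoms bear less charge, whatever its sign, at the transition state than at either end of the path.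

Bond by bond, the Wiberg order (IAO basis, at B3LYP-D3(BJ)/def2-SVP) at the reactant end of the path, the transition state, the product end: C4-C5 0.00, 0.25, 0.96; C2-C8 0.01, 0.55, 0.91; C4-C2 1.68, 1.36, 0.92; C8-C5 1.82, 1.25, 0.95. C2 is the carbonyl carbon of the ketene and C8 the alkene carbon bonded to the ring oxygen, while C4 carries the fluorine; at the transition state C2-C8, which forms, has gone through 61% of its change in bond order, the most among the bonds that form or break, and C4-C5, which forms, through 26%, the least. The transition state has a single imaginary frequency of 318i cm-1; of the stretching of the two forming bonds in that mode C2-C8 makes up the largest share, 90%. C5 is an end of the new bond to the fluorinated carbon and of the former ring double bond alike. The Wiberg orders of an atom's own changing bonds, summed at the reactant end of the path, then at the transition state, then at the product end: C5 (C4-C5 and C8-C5): 1.82, 1.50, 1.91, with its lowest value at the transition state. For the closure of the cyclobutanone ring the calculation gives a barrier of 15.8 kcal/mol in electronic energy above the separated molecules at ωB97M-V/def2-TZVP//B3LYP-D3(BJ)/def2-SVP in the gas phase.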